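The groups on and next to the reacting atoms can be read directly off the drawn step, `N#Cc1ccc([N:2]2[CH2:3][CH2:7][C:6]2=O)cc1>>N#Cc1ccc([N:2]=[C:6]=O)cc1.[CH2:3]=[CH2:7]`. The reactant `N#Cc1ccc([N:2]2[CH2:3][CH2:7][C:6]2=O)cc1` holds a four-membered ring of one nitrogen and three carbons, running from N2 through C3 and C7 to C6 and back to N2. N2 is the ring nitrogen. It bears no hydrogen, and its third bond, outside the ring, goes to a benzene ring that carries a cyano group para to N2. The cyano group is thus separated from N2 by the benzene ring. C6 is a carbonyl carbon: it bears a doubly bonded oxygen and has N2 and C7 as its ring neighbours, which makes N2 and C6 the nitrogen and carbon of an amide unit. C3 and C7 are both methylene groups, each with two hydrogens and no substituent. C3 stands next to N2, and C7 stands next to the carbonyl carbon C6.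

As drawn, from left to right, this step is a [2+2] cycloreversion of a beta-lactam to an alkene and an isocyanate.

The products are the isocyanate `N#Cc1ccc([N:2]=[C:6]=O)cc1` and the alkene `[CH2:3]=[CH2:7]`, which is ethylene. Two bonds of the ring break, C7-C6 and C3-N2. The remaining two ring bonds stay in place and change their order. C7-C3 rises to a double bond, and the two methylene groups leave as the alkene. N2-C6 rises to a double bond, and with the oxygen still on C6 this gives the cumulated nitrogen-carbon-oxygen chain of the isocyanate. The ring atoms therefore part in pairs: N2 and C6 go to one product with everything attached to them, and C3 and C7 go to the other with their four hydrogens. In the isocyanate, N2 has two neighbours, the benzene ring carbon and C6, and C6 has two neighbours, N2 and the oxygen. The benzene ring stays on N2, and the cyano group stays para to N2. The carbon-oxygen double bond is drawn double on both sides of the step.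

Counted from the minimum at the reactant end of the path, the energies are electronic, at B3LYP-D3(BJ)/def2-SVP in the gas phase; how far a bond has come is measured by the share made of its change in Wiberg bond order from end to end of the path. The barrier comes to 57.9 kcal/mol, the reaction energy to +17.8 kcal/mol. At the saddle point C7-C6 measures 1.90 Å (bond order 0.45) and C3-N2 measures 2.28 Å (bond order 0.19). There the two breaking bonds have come 66% of their way on the mean; in its class, 34 steps computed alike, the median is 66% and eight of ten lie between 55% and 66%: this step lies at the upper edge of that span. Of these steps the half with a reaction energy of +13.8 kcal/mol or under has its saddle points at a median of 62%, the other half at 66%: in this class the two halves do not part clearly; this step is of the more uphill half. Its class beside two others computed alike, in the order of their median reaction energies; each gives that median and the median of how far the bonds have come at the saddle points: a 1,3-dipolar cycloaddition of a nitrile ylide to an alkene, 166 steps: -61.9 kcal/mol, 23%; a propargyl Claisen-type [3,3]-sigmatropic rearrangement to an allene, 120 steps: -24.9 kcal/mol, 38%; this step's class, 34 steps: +13.8 kcal/mol, 66%. Of every 100 steps of this step's class 0 have the bond in C7-C6's place further along at the saddle point, 94 the one in C3-N2's place, and in 6 the two are level or no call can be made; in this step C3-N2 is the further along. At the more reliable ωB97M-V/def2-TZVP the median reaction energy for the 1,3-dipolar cycloaddition of a nitrile ylide to an alkene would be about -70 kcal/mol in place of -61.9 kcal/mol.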